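On seeing `CN[C:1](=[O:5])[CH2:3]O` and `CN[C-:1]=[O+:5][CH2:3]O`, the forecaster thought of a shift of one carbon atom between two neighbours. As drawn, the hydroxymethyl carbon C3 is attached to the amide carbon C1 in the reactant and to the oxygen O5 in the product. C1-C3 breaks and O5-C3 forms, while the methylamino group stays on C1 and the hydroxyl group stays on C3. In the drawn product C1 carries a formal negative charge and O5 a formal positive charge. The three reacting atoms C1, O5 and C3 are mutually adjacent, so the migrating carbon passes through a ring of three atoms.

The forecaster pictured a bridged arrangement in which C3 would be bound partly to C1 and partly to O5. The forecaster judged the charge-separated product to lie very high above the amide. The forecaster reasoned that the strong carbonyl double bond would be given up for a carbene-like carbon next to a positive oxygen. The methylamino group was expected to help only slightly by donation toward C1, and the hydroxyl group on C3 was expected to give no help at all. The forecaster concluded that nothing would ease the climb. The barrier should therefore exceed the energy of the product, and the forecaster expected a value typical of an alkyl shift from carbon to a carbonyl oxygen with no driving force. The forecaster argued that so costly a product should give a late transition state. C1-C3 was expected to be largely broken there, and O5-C3 was expected to be substantially formed and the shorter of the two distances.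

The geometry comes before the energies. The bond that is given up starts as C1-C3 at 1.53 Å at the reactant end of the path, and the optimised saddle point has C1-C3 at 2.00 Å at the transition state. The forecast of 2.05 Å for C1-C3 was 0.05 Å too long, which counts as a hit. The new contact is found as O5-C3 at 1.92 Å, on its way to O5-C3 at 1.45 Å at the product end of the path. For this distance, the blind forecast of 1.85 Å for O5-C3 at the transition state was 0.07 Å too short, which counts as a hit. The saddle point is characterised by a single imaginary frequency of 732i cm-1. Within that mode, C1-C3 makes up 53% of the stretching of the two forming and breaking bonds in the imaginary mode, and O5-C3 makes up 47% of the stretching of the two forming and breaking bonds in the imaginary mode.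

How the electrons are distributed in the ring of three atoms is the next question. Here charges are IAO charges and bond orders are Wiberg bond orders in the IAO basis, at B3LYP-D3(BJ)/def2-SVP. The computed structure shows C1-C3 with a bond order of 0.42 at the transition state and O5-C3 with a bond order of 0.34, and beside them C1-O5 with a bond order of 1.45. The amide carbon begins as C1 with a charge of 0.40 e at the reactant end of the path and appears at the saddle point as C1 with a charge of 0.03 e at the transition state. The migrating carbon goes from C3 with a charge of -0.09 e at the reactant end of the path to C3 with a charge of 0.12 e at the transition state. For the oxygen the two values are O5 with a charge of -0.50 e at the reactant end of the path and O5 with a charge of -0.48 e at the transition state.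

The position of the saddle point on the way from amide to product can be read from the bond orders. In these terms C1-C3 has covered 56% of the way to its product bond order at the transition state, whereas O5-C3 has covered 33% of the way to its product bond order. On average the two forming and breaking bonds stand at 44% of their change in bond order. As for the course of the path, along the path the bonds change in one stage. The blind forecast that the transition state would be late does not hold: this is a central transition state.

What remains is the energy. For everything below, the level is M06-2X/def2-TZVP//B3LYP-D3(BJ)/def2-SVP in the gas phase and the energies are given in electronic energy, unless something else is named; a barrier is counted from the minimum at the reactant end of the path. The product end is reached with a reaction energy of 43.5 kcal/mol in electronic energy between the minima at the two ends of the path at M06-2X/def2-TZVP//B3LYP-D3(BJ)/def2-SVP in the gas phase. The height of the saddle point was evaluated with three functionals on one geometry: with the saddle point and the minima on both sides kept as optimised at B3LYP-D3(BJ)/def2-SVP, the barrier in electronic energy above the minimum at the reactant end of the path in the gas phase comes to 96.6 kcal/mol at B3LYP-D3(BJ)/def2-SVP, 95.3 kcal/mol at ωB97M-V/def2-TZVP and 97.1 kcal/mol at M06-2X/def2-TZVP. On the height of the climb, the blind forecast of 65.0 kcal/mol for the barrier in electronic energy above the minimum at the reactant end of the path at M06-2X/def2-TZVP//B3LYP-D3(BJ)/def2-SVP in the gas phase was 32.1 kcal/mol too low.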